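Student: Here is the step I am looking at: `c1ccccc1N1CCN(CC1)[C@H]1[C@@H](O)C[N:8](Cc2ccccc2)CC1.C[CH2:7][Br:9]>>C[CH2:7][N@@+:8]1(Cc2ccccc2)CC[C@@H](N2CCN(c3ccccc3)CC2)[C@@H](O)C1.[Br-:9]` Which bonds change, and how high is the climb?

Tutor: N8-C7 has to form and C7-Br9 has to break, and these are the only two bonds that change. In kind, the step is a displacement of halide from an alkyl halide by a tertiary amine.

Now look at what surrounds those atoms. The substrate holds a six-membered ring with a hydroxyl group on one carbon. The neighbouring carbon carries a second six-membered ring through one of its two nitrogens, and the other nitrogen of that second ring bears a phenyl group. N8 belongs to the ring with the hydroxyl group, and one methylene carbon separates N8 from the carbon that bears the hydroxyl group. N8 has three carbon neighbours: two ring carbons and the methylene carbon of a benzyl group. C7 is a methylene carbon joined to a methyl group and to Br9. In the product, N8 has four carbon neighbours and a formal positive charge, and Br9 is a bromide ion.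

That leaves several open questions. How long are the two changing bonds at the saddle point? What are their bond orders there? Which partner gives up charge? And what is the barrier?

Take the lengths. The saddle point has 1.99 Å for N8-C7 and 2.54 Å for C7-Br9 at the saddle. Beside these stand a C7-Br9 distance of 1.95 Å at the path's start and an N8-C7 distance of 1.52 Å at the end of the path.

Next comes the bonding, and a word on terms: the charges and the Wiberg bond orders are from GFN2-xTB. The saddle point carries a bond order of 0.36 for N8-C7 in the transition state and a bond order of 0.51 for C7-Br9.

As for the partners, the substrate has given up charge at the transition state, and the bromoethane has taken up charge at the transition state.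

That brings us to your question about the climb. The scale is gas-phase free energy (Grimme's treatment of low modes, at 298 K and 1 atm), from the separated molecules, unless said otherwise. A neural network potential named OrbMol v2 provided both energies and geometries. The calculation finds a barrier of 39.0 kcal/mol. The barrier belongs to one initial conformer. The potential was trained to match ωB97M-V/def2-TZVPD.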